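The forecaster thought first of a carboxyl carbon handed from nitrogen to carbon within one molecule. The reactant `C=[C:2]=[C:6](C)[NH:7][C:1](=O)O` carries a carboxyl group on N7, and N7 is bonded to C6, which bears a methyl group and is one carbon of an allene. C2 is the central allene carbon. In the product `[H]/[N:7]=[C:6](\C)[C:2](=C)[C:1](=O)O` the carboxyl carbon C1 is bonded to C2, and the nitrogen keeps its hydrogen as part of an imine. Between the two drawings C1-C2 forms and N7-C1 breaks. N7-C6 rises to a double bond, and C6-C2 drops to a single bond. The four reacting atoms C1, N7, C6 and C2 make up a ring of four at the transition state.

The forecaster pictured C1 as partly bonded to both N7 and C2 in this small ring. It reasoned that such a tight four-membered arrangement should cost more than a rearrangement through a roomier ring. The forecaster argued that the cost should nevertheless stay below that of an outright cleavage, since the carbonyl group on C1 was thought to offer an empty orbital of low energy. The forecaster judged the product to be more stable than the cumulated reactant, and it reasoned that this should pull the transition state toward the reactant side. The forecaster concluded that the demands of the four-membered ring would offset that pull, so that the transition state should be central. The forecaster expected the forming bond to be longer than the breaking bond at the transition state, and it expected the breaking bond to be clearly stretched.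

The saddle point and the energies are the RGD1 data set's: electronic energies at B3LYP-D3/TZVP in the gas phase, each side as the set optimised it. The set assigned the saddle point to this reaction with a trained classifier and reports no path followed from it at a DFT level. Bond orders (Wiberg, IAO basis) and IAO charges are ours, at B3LYP-D3(BJ)/def2-SVP on the set's geometries.

The geometry of the ring comes first. The calculation gives C1-C2 at 2.15 Å and N7-C1 at 1.56 Å at the transition state. The bond orders describe the same picture from another side: the calculation gives a bond order of 0.35 for C1-C2 and a bond order of 0.75 for N7-C1. The two bonds that only change their order can be read in the same way, and here the calculation gives a bond order of 1.53 for N7-C6 and a bond order of 1.21 for C6-C2. Each bond order can be set against its values in the reactant and in the product. On the two bonds as shares of their change: C1-C2 stands at 37% of its change in bond order at the transition state, and N7-C1 stands at 32% of its change in bond order. On both as one figure: on average the two forming and breaking bonds stand at 35% of their change in bond order. The calculation also gives a synchronicity of 0.93 at the transition state. The charges show how the migrating carbon sits between its two partners: the calculation gives a charge of 0.56 e on C1 at the transition state, a charge of -0.26 e on N7 and a charge of -0.27 e on C2.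

The energies come next. For the forward step the calculation gives a 55.2 kcal/mol barrier above the reactant. Between the two sides it gives a -8.3 kcal/mol reaction energy. For the back reaction it gives a reverse barrier of 63.5 kcal/mol above the product.

The verdicts can now be taken item by item. On the forming bond: the blind forecast of 2.10 Å for C1-C2 at the transition state was 0.05 Å too short, which counts as a hit. On the breaking bond: the forecast of 1.95 Å for N7-C1 was 0.39 Å too long. On the character of the saddle point: the blind forecast that the transition state would be central does not hold: this is an early transition state. On the energy: the blind forecast of 34.0 kcal/mol for the barrier was 21.2 kcal/mol too low.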